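`[H]/[N:9]=[C:2](\O)[N:4](C)[C:1](C)(C)C`

The question is what this step does to its atoms and how its barrier stands among those of its class. A tert-butyl group and a methyl group sit on N4 and a hydroxyl group sits on C2, next to both nitrogens, in `[H]/[N:9]=[C:2](\O)[N:4](C)[C:1](C)(C)C>>C/[N:4]=[C:2](\O)[NH:9][C:1](C)(C)C`. The class of this step gathers steps that start from one molecule, drawn from a public data set and recomputed at one level, in each of which, as here, a carbon-nitrogen bond forms, a carbon-nitrogen bond breaks, a carbon-nitrogen single bond becomes a double bond and a carbon-nitrogen double bond becomes a single bond. Of a structure only the changing bonds, and which of them have an atom in common, decide on membership; 9 non-hydrogen atoms is the largest member's size.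

The reactant is an isourea. C2 carries the hydroxyl group, a double bond to N9 and a single bond to N4. N9 bears one hydrogen and is joined to C2. N4 has three carbon neighbours, namely C2, C1 and the methyl carbon, and bears no hydrogen. C1 is the quaternary carbon of the tert-butyl group, with three methyl groups of its own. In this step C1-N4 breaks and C1-N9 forms. N4-C2 rises to a double bond and C2-N9 drops to a single bond. At the saddle point C1, N4, C2 and N9 make up a ring of four atoms. The product is new in two bonds: C1-N9, which gives N9 the tert-butyl group beside its hydrogen, and the double bond N4-C2, which gives N4 the methyl group as its one further substituent.

In this class one molecule passes through the saddle point; level, geometries and harmonic frequencies: B3LYP-D3(BJ)/def2-SVP, gas phase; both barriers count from the minimum at the reactant end of the path. To the electronic barrier is added the change in zero-point energy, the energy that a molecule's vibrations keep even at absolute zero. A correction of -3.5 kcal/mol leads from this step's barrier of 68.8 kcal/mol in electronic energy to 65.3 kcal/mol with zero-point energy. -2.2 kcal/mol is the median correction over 76 of the class's steps, and -3.1 kcal/mol to -1.5 kcal/mol holds four in five of them; the step told here lies under that range. For a further step of the class: its electronic barrier less 2.2 kcal/mol, margin 0.9 kcal/mol: enough in at least four of five counted steps. The rule's answer for this step is 66.6 kcal/mol, the calculated barrier 65.3 kcal/mol; they part by 1.3 kcal/mol: outside the margin.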